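The furan `CO[c:2]1[cH:5][cH:6]o[cH:7]1` carries a methoxy group on C2, and C2 is bonded to C5 and to C7. C6 and C7 are the two ring carbons joined to the ring oxygen, and C7 stands next to the carbon that bears the methoxy group. The imine `C/[N:3]=[CH:1]/c1ccncc1` has a pyridine ring on its carbon C1 and a methyl group on its nitrogen N3. C6 and C7 are the furan carbons that take up new bonds, and C1 and N3 are the imine atoms that do so.

Two pairings are open. In the pairing named para, C6 meets C1 and C7 meets N3, as drawn for the exo para path: `CO[c:2]1[cH:5][cH:6]o[cH:7]1.C/[N:3]=[CH:1]/c1ccncc1>>CO[C:2]1=[CH:5][C@@H:6]2O[C@H:7]1[N:3](C)[C@H:1]2c1ccncc1`. In the pairing named meta, C7 meets C1 and C6 meets N3, as drawn for the endo meta path: `CO[c:2]1[cH:5][cH:6]o[cH:7]1.C/[N:3]=[CH:1]/c1ccncc1>>CO[C:2]1=[CH:5][C@H:6]2O[C@@H:7]1[C@@H:1](c1ccncc1)[N:3]2C`. In each pairing two bonds form and the reacting atoms make a ring of six atoms at the transition state. C1-N3 drops to a single bond, C6-C5 and C2-C7 drop to single bonds, and C5-C2 rises to a double bond. Each pairing comes in an endo and an exo form, which gives four paths: exo para, endo meta, endo para and exo meta.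

From these structures the forecaster reasoned that the methoxy group and the ring oxygen would make C7 the most electron-rich end of the diene. The forecaster expected C1 to be the electrophilic end of the imine and N3 its electron-rich end. The pyridine ring was thought to pull further density from C1. The forecaster reasoned that a barrier should be lowest where the nucleophilic end of one molecule meets the electrophilic end of the other. The forecaster judged that pairing C7 with C1 and C6 with N3 should be strongly favoured, and that both meta paths would lie below both para paths. The forecaster argued that contact between the pyridine ring and the furan ring should lower each endo transition state slightly, and that each endo path would lie below its exo counterpart.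

The level is ωB97M-V/def2-TZVP//B3LYP-D3(BJ)/def2-SVP in the gas phase, the energies are given in electronic energy and a barrier is counted from the separated molecules, unless something else is named. On the sequence of the four barriers: the blind forecast that the barriers would rise in the order the endo meta path, the exo meta path, the endo para path and the exo para path does not hold: in rising order of the barrier in electronic energy above the separated molecules at ωB97M-V/def2-TZVP//B3LYP-D3(BJ)/def2-SVP in the gas phase: the endo meta path, 22.6 kcal/mol, and the exo meta path, 23.2 kcal/mol, about the same; the exo para path, 24.5 kcal/mol; the endo para path, 25.8 kcal/mol.

The four saddle points come next, and for them the bond orders are of Wiberg's kind, in the IAO basis, at B3LYP-D3(BJ)/def2-SVP. The exo para saddle point has 2.17 Å for C6-C1 and 1.90 Å for C7-N3 at the transition state of the exo para path; on average the two forming bonds stand at 49% of their change in bond order. The endo meta path comes to 2.20 Å for C7-C1 and 1.88 Å for C6-N3 at the transition state of the endo meta path, and on average the two forming bonds stand at 49% of their change in bond order. For the endo para path the optimised structure has 2.24 Å for C6-C1 and 1.88 Å for C7-N3 at the transition state of the endo para path, and on average the two forming bonds stand at 48% of their change in bond order. The exo meta path shows 2.10 Å for C7-C1 and 1.95 Å for C6-N3 at the transition state of the exo meta path, and on average the two forming bonds stand at 50% of their change in bond order. At the transition state of the exo meta path, C6-N3 and C7-C1 are about equally far along. As to position along the path, the transition state is central in all four paths. How evenly do the two new bonds form at each saddle point? In rising order of the synchronicity at the transition state: the endo para path, 0.86, and the endo meta path, 0.89, and the exo para path, 0.90, about the same; the exo meta path, 0.98.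

The barriers can now be set side by side, beginning with the two meta paths, where the barrier in electronic energy above the separated molecules at ωB97M-V/def2-TZVP//B3LYP-D3(BJ)/def2-SVP in the gas phase of the endo meta path and that of the exo meta path lie 0.6 kcal/mol apart, which counts as about the same. The endo meta path and the exo meta path lie too close to name a winner. Between the two endo paths, the barrier in electronic energy above the separated molecules at ωB97M-V/def2-TZVP//B3LYP-D3(BJ)/def2-SVP in the gas phase of the endo meta path lies 3.2 kcal/mol below that of the endo para path. Across both pairing and shape, the barrier in electronic energy above the separated molecules at ωB97M-V/def2-TZVP//B3LYP-D3(BJ)/def2-SVP in the gas phase of the exo para path lies 1.9 kcal/mol above that of the endo meta path. Over the four paths the calculation has a range of 3.2 kcal/mol between the lowest and the highest value of the barrier in electronic energy above the separated molecules at ωB97M-V/def2-TZVP//B3LYP-D3(BJ)/def2-SVP in the gas phase in the series.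

Beyond the saddle points stand the four products. The exo para path comes to a reaction energy on the exo para path of -8.2 kcal/mol in electronic energy between the separate, relaxed molecules of the two sides at ωB97M-V/def2-TZVP//B3LYP-D3(BJ)/def2-SVP in the gas phase. The endo meta path has a reaction energy on the endo meta path of -9.4 kcal/mol in electronic energy between the separate, relaxed molecules of the two sides at ωB97M-V/def2-TZVP//B3LYP-D3(BJ)/def2-SVP in the gas phase. The endo para path shows a reaction energy on the endo para path of -8.9 kcal/mol in electronic energy between the separate, relaxed molecules of the two sides at ωB97M-V/def2-TZVP//B3LYP-D3(BJ)/def2-SVP in the gas phase. The exo meta path has a reaction energy on the exo meta path of -7.8 kcal/mol in electronic energy between the separate, relaxed molecules of the two sides at ωB97M-V/def2-TZVP//B3LYP-D3(BJ)/def2-SVP in the gas phase.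

One further set of barriers remains for the reader to compare. The exo para path has a 21.2 kcal/mol barrier in electronic energy above the separated molecules at B3LYP-D3(BJ)/def2-SVP in the gas phase on the exo para path. The endo meta path shows a 19.2 kcal/mol barrier in electronic energy above the separated molecules at B3LYP-D3(BJ)/def2-SVP in the gas phase on the endo meta path. The endo para path comes to a 22.1 kcal/mol barrier in electronic energy above the separated molecules at B3LYP-D3(BJ)/def2-SVP in the gas phase on the endo para path. The exo meta path has a 21.1 kcal/mol barrier in electronic energy above the separated molecules at B3LYP-D3(BJ)/def2-SVP in the gas phase on the exo meta path.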